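`C/[CH:3]=[N:1]\[CH:7]=[CH:5]/N`

Start with the two ends of the chain, and you will see what each reacting atom carries. C3 bears a methyl group and is double-bonded to N1. C5 bears an amino group and is double-bonded to C7, and C7 is joined to N1 by a single bond. Here is the step as drawn: `C/[CH:3]=[N:1]\[CH:7]=[CH:5]/N>>C[CH:3]1[N:1]=[CH:7][CH:5]1N`.

What has to change? A new bond C5-C3 forms. C3-N1 drops to a single bond, C7-C5 drops to a single bond, and C7-N1 rises to a double bond. The product has a ring of four atoms, with the methyl group on C3 and the amino group on C5. At the saddle point, C3, N1, C7 and C5 form a ring of four atoms. That saddle point and the minima on both sides were optimised at B3LYP-D3(BJ)/def2-SVP, and every other level you meet here is a single point on those geometries.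

So two questions are open. How high is the barrier at each level? And how far does the number differ from one level to the next? Energies are given in electronic energy at B3LYP-D3(BJ)/def2-SVP in the gas phase, unless something else is named, and a barrier is counted from the minimum at the reactant end of the path. For this step, the calculation gives a 55.0 kcal/mol barrier in electronic energy above the minimum at the reactant end of the path at B3LYP-D3(BJ)/def2-SVP in the gas phase. What do the single points say? The first yields a 57.9 kcal/mol barrier in electronic energy above the minimum at the reactant end of the path at M06-2X/def2-TZVP//B3LYP-D3(BJ)/def2-SVP in the gas phase. The second yields a 55.7 kcal/mol barrier in electronic energy above the minimum at the reactant end of the path at ωB97M-V/def2-TZVP//B3LYP-D3(BJ)/def2-SVP in the gas phase.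

Now, what about the two ends of the path? You begin with a reaction energy in electronic energy between the minima at the two ends of the path at B3LYP-D3(BJ)/def2-SVP in the gas phase that comes to 12.4 kcal/mol. The first single point brings a reaction energy in electronic energy between the minima at the two ends of the path at M06-2X/def2-TZVP//B3LYP-D3(BJ)/def2-SVP in the gas phase that comes to 9.3 kcal/mol. The second brings a reaction energy in electronic energy between the minima at the two ends of the path at ωB97M-V/def2-TZVP//B3LYP-D3(BJ)/def2-SVP in the gas phase that comes to 6.3 kcal/mol.

Back to the barrier: how far does each single point stand from the geometry's own level? Take them in the same order. In electronic energy in the gas phase, the change from B3LYP-D3(BJ)/def2-SVP to M06-2X/def2-TZVP//B3LYP-D3(BJ)/def2-SVP raises the barrier, counted from the minimum at the reactant end of the path, by 2.9 kcal/mol. Finally, in electronic energy in the gas phase, the change from B3LYP-D3(BJ)/def2-SVP to ωB97M-V/def2-TZVP//B3LYP-D3(BJ)/def2-SVP moves the barrier, counted from the minimum at the reactant end of the path, by 0.7 kcal/mol, which counts as about the same.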